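Let us begin with what stays the same in both reactions. Each starts from a three-membered carbon ring, and one ring carbon carries a sulfur that bears a hydrogen and a silyl unit. We write the tert-butyl member on the board, `CC(C)(C)C1([S@@H+:7][SiH2-:6])CC1>>CC(C)(C)C1([S:7][SiH3:6])CC1`, and beside it the propyl member, `CCCC1([S@H+:7][SiH2-:6])CC1>>CCCC1([S:7][SiH3:6])CC1`. In both drawings S7 has a formal plus charge and Si6 a formal minus charge, and Si6 holds two hydrogens of its own. H7 moves from S7 to Si6: S7-H7 breaks and Si6-H7 forms. Si6 ends up with three hydrogens, and the product drawing has neither formal charge.

Now the one thing we have changed. It sits on the ring carbon that holds S7, and that carbon neither makes nor breaks a bond in this step. The tert-butyl group joins the ring through a carbon carrying three methyl groups, while the propyl group joins it through the end of an unbranched chain of three carbons. The change therefore stands next to S7, one atom away from a reacting centre. Does it reach the barrier at all? Does it reach S7-H7, the breaking bond on the atom beside it? What about Si6-H7, one atom further out?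

We take the barrier to begin with. What follows is electronic energy at ωB97M-V/def2-TZVP on geometries from B3LYP-D3(BJ)/def2-SVP in the gas phase, with each barrier counted from the reactant at its lowest located minimum, wherever nothing else is named. Put side by side, going from the tert-butyl member to the propyl member lowers the barrier in electronic energy above the reactant at its lowest located minimum at ωB97M-V/def2-TZVP//B3LYP-D3(BJ)/def2-SVP in the gas phase by 1.5 kcal/mol, from 21.8 kcal/mol to 20.3 kcal/mol.

Next we turn to the two transition states and ask what each looks like. The bond orders are of Wiberg's kind, in the IAO basis and the charges are IAO charges, at B3LYP-D3(BJ)/def2-SVP. We take S7-H7 and then Si6-H7, asking how far each has come, and then we ask what charge sits on the three atoms involved. Comparing the two saddle points, the two members are about the same in the share of its change in bond order that Si6-H7 has made, the share of its change in bond order that S7-H7 has made, the charge on Si6, the charge on S7 and the charge on H7, all at the transition state. Now each member on its own: Si6-H7 and S7-H7 are about equally far along at the transition state of the tert-butyl member, and Si6-H7 and S7-H7 are about equally far along at the transition state of the propyl member. Where along the path do these saddle points stand? In the calculation, the transition state is central in both members.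

Where does the step end? The reaction energy in electronic energy between the reactant and the product, each at its lowest located minimum at ωB97M-V/def2-TZVP//B3LYP-D3(BJ)/def2-SVP in the gas phase for the tert-butyl member, -43.4 kcal/mol, and that for the propyl member, -44.2 kcal/mol, are about the same.

Finally, we look at the method behind the geometries: the barrier in electronic energy above the reactant at its lowest located minimum at B3LYP-D3(BJ)/def2-SVP in the gas phase for the tert-butyl member, 17.5 kcal/mol, is higher than that for the propyl member, 15.2 kcal/mol.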